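`C[C@@H:4]1[C:3](Cl)=[CH:2][CH2:5][S:7]1(=O)=O`

One position varies: the group on C3. Four groups go there: chloro, fluoro, trifluoromethyl, bromo. I start with the chloro member, `C[C@@H:4]1[C:3](Cl)=[CH:2][CH2:5][S:7]1(=O)=O`. As drawn, the ring has five members. Going round it, I read S7, C4, C3, C2, C5, and back to S7. Sulfur carries two oxygens. C4 carries a methyl group. C5 is a methylene. The double bond of the ring sits between C3 and C2.

Now the change itself: `C[C@@H:4]1[C:3](Cl)=[CH:2][CH2:5][S:7]1(=O)=O>>C/[CH:4]=[C:3](/Cl)[CH:2]=[CH2:5].O=[S:7]=O`. I commit to the bookkeeping. C4-S7 breaks. C5-S7 breaks. C4-C3 rises to a double bond. C2-C5 rises to a double bond. C3-C2 drops to a single bond. Sulfur dioxide leaves, and a diene stays behind. The other three members do the same thing: `C[C@H]1C(F)=CCS1(=O)=O`, `C[C@@H]1C(C(F)(F)F)=CCS1(=O)=O` and `C[C@@H]1C(Br)=CCS1(=O)=O`.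

Where does the varied group sit? On C3, inside the reacting chain. C3 is two bonds from S7 by way of C4. It is three bonds from S7 by way of C2 and C5. The two breaking bonds therefore stand at different distances from the group.

I can sort the groups as drawn. Chloro, fluoro and bromo each put one halogen atom directly on C3. Trifluoromethyl puts a carbon on C3, and that carbon bears three fluorines. That gives me a set of three and a set of one.

My questions are now clear. How high is the barrier for each group? Which other quantity changes from member to member? What do the two bonds to sulfur look like at the saddle point?

Energies come first. The level is ωB97M-V/def2-TZVP//B3LYP-D3(BJ)/def2-SVP in the gas phase and the energies are given in electronic energy, unless something else is named; a barrier is counted from the reactant at its lowest located minimum. The four climbs stand in rising order of the barrier in electronic energy above the reactant at its lowest located minimum at ωB97M-V/def2-TZVP//B3LYP-D3(BJ)/def2-SVP in the gas phase: the fluoro member, 37.0 kcal/mol; the trifluoromethyl member, 38.1 kcal/mol, and the bromo member, 38.3 kcal/mol, and the chloro member, 38.3 kcal/mol, about the same. The spread across the series is a range of 1.3 kcal/mol between the lowest and the highest value of the barrier in electronic energy above the reactant at its lowest located minimum at ωB97M-V/def2-TZVP//B3LYP-D3(BJ)/def2-SVP in the gas phase in the series.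

I take one quantity at a time, beginning with the energy of the whole step. How do the two sides compare for each group? The members stand in rising order of the reaction energy in electronic energy between the separate, relaxed molecules of the two sides at ωB97M-V/def2-TZVP//B3LYP-D3(BJ)/def2-SVP in the gas phase: the fluoro member, 15.6 kcal/mol; the chloro member, 17.2 kcal/mol, and the bromo member, 17.4 kcal/mol, and the trifluoromethyl member, 17.4 kcal/mol, about the same.

Next comes geometry. I look at the bond on the C4 side, two bonds from C3. The saddle points stand in rising order of the length of C4-S7 at the transition state: the chloro member, 2.24 Å, and the fluoro member, 2.24 Å, and the bromo member, 2.25 Å, about the same; the trifluoromethyl member, 2.34 Å.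

Then I go to the bond on the C5 side. Here I find a C5-S7 distance of 2.46 Å at the transition state of the chloro member and a C5-S7 distance of 2.46 Å at the transition state of the bromo member. Beside them stand a C5-S7 distance of 2.43 Å at the transition state of the fluoro member and a C5-S7 distance of 2.40 Å at the transition state of the trifluoromethyl member.

Lengths alone leave one question open. How far has each bond travelled on its way to breaking? Bond orders are Wiberg bond orders in the IAO basis, at B3LYP-D3(BJ)/def2-SVP. The transition state is central in all four members. I read the C4 side again, now by bond order: the members run in rising order of the share of its change in bond order that C4-S7 has made at the transition state: the chloro member, 49%, and the fluoro member, 49%, and the bromo member, 50%, about the same; the trifluoromethyl member, 57%.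

The C5 side is my last check. C5-S7 has covered 63% of the way to its product bond order at the transition state of the chloro member, and C5-S7 has covered 63% of the way to its product bond order at the transition state of the bromo member. C5-S7 has covered 61% of the way to its product bond order at the transition state of the fluoro member, and C5-S7 has covered 60% of the way to its product bond order at the transition state of the trifluoromethyl member.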